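`O=C[C:1](C=O)=[S+:2][O-:5].C[C:3]#[C:8]Br`

The bonds I have to make are C1-C8 and O5-C3, in the reaction `O=C[C:1](C=O)=[S+:2][O-:5].C[C:3]#[C:8]Br>>C[C:3]1=[C:8](Br)[C:1](C=O)(C=O)[S:2][O:5]1`. No bond on the drawing breaks outright. On the left, C1 carries two aldehyde groups and a double bond to S2, and S2 carries O5, with a plus charge on sulfur and a minus charge on oxygen. On the alkyne, C8 carries the bromine and C3 the methyl group. So C1 has to bond to the bromine-bearing carbon, and O5 to the methyl-bearing carbon. In exchange, the C1-S2 double bond drops to a single bond and the C8-C3 triple bond drops to a double bond. What comes out is a five-membered ring of C1, S2, O5, C3 and C8, with both aldehyde groups still on C1. The step drawn here, read from left to right, is a 1,3-dipolar cycloaddition of a sulfine (a thiocarbonyl oxide) to an alkyne.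

The saddle point and the minima on both sides were optimised at B3LYP-D3(BJ)/def2-SVP in gas phase, and at the saddle point the reacting atoms form a ring of five atoms. Every other level here is a single point on those structures. Anyone planning around this step has two questions. How high is the barrier to joining these two molecules? And how far apart do the figures from the different levels lie? Unless something else is named, barriers are counted from the separated molecules and given in electronic energy, in the gas phase, at B3LYP-D3(BJ)/def2-SVP. The calculation gives a barrier of 10.9 kcal/mol in electronic energy above the separated molecules at B3LYP-D3(BJ)/def2-SVP in the gas phase. On those geometries, changing only the basis set brings a barrier of 17.5 kcal/mol in electronic energy above the separated molecules at B3LYP-D3(BJ)/def2-TZVP//B3LYP-D3(BJ)/def2-SVP in the gas phase. On the same geometries, another functional and another basis set bring a barrier of 15.0 kcal/mol in electronic energy above the separated molecules at M06-2X/6-31G(d)//B3LYP-D3(BJ)/def2-SVP in the gas phase.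

What about the whole step, from the two starting molecules to the finished ring? The optimised structures come with a -62.7 kcal/mol reaction energy in electronic energy between the separate, relaxed molecules of the two sides at B3LYP-D3(BJ)/def2-SVP in the gas phase. On those geometries, changing only the basis set brings a -47.6 kcal/mol reaction energy in electronic energy between the separate, relaxed molecules of the two sides at B3LYP-D3(BJ)/def2-TZVP//B3LYP-D3(BJ)/def2-SVP in the gas phase. On the same geometries, the remaining level brings a -67.0 kcal/mol reaction energy in electronic energy between the separate, relaxed molecules of the two sides at M06-2X/6-31G(d)//B3LYP-D3(BJ)/def2-SVP in the gas phase.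

Now each single point is set against the geometry's own level, in the same order of levels, with the barrier as the quantity in question. In electronic energy in the gas phase, the change from B3LYP-D3(BJ)/def2-SVP to B3LYP-D3(BJ)/def2-TZVP//B3LYP-D3(BJ)/def2-SVP raises the barrier, counted from the separated molecules, by 6.6 kcal/mol. In electronic energy in the gas phase, the change from B3LYP-D3(BJ)/def2-SVP to M06-2X/6-31G(d)//B3LYP-D3(BJ)/def2-SVP raises the barrier, counted from the separated molecules, by 4.1 kcal/mol.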